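Which bonds do these two molecules make with each other, and how do the rival ways of joining them compare?

Let us start with what every way of joining them shares. The diene `N#C[C:7]1=[CH:6]C[CH:8]=[CH:2]1` is a five-membered carbon ring with double bonds between C7 and C6 and between C2 and C8. A methylene carbon links C6 and C8, and the cyano group stands on C7, one of the inner carbons of the diene. The thioaldehyde `c1coc([CH:3]=[S:4])n1` has its carbon-sulfur double bond between C3 and S4, and an oxazole ring on C3.

On each of the four paths two new bonds form, one from C3 and one from S4, each to an end of the diene, C6 or C8. C3-S4 drops to a single bond. C7-C2 rises to a double bond, and C6-C7 and C2-C8 each drop to a single bond. The reacting atoms form a ring of six atoms at the transition state of each path.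

Where, then, is the fork? It lies in which end of the diene takes which atom of the thioaldehyde, and in the endo or exo shape of the transition state. C6 stands next to C7, the carbon with the cyano group, while C8 is bonded to C2 and the methylene carbon.

The four paths go by these names. On the endo sulfur opposite inner substituent path, C6-C3 and C8-S4 form, giving `N#C[C:7]1=[CH:2][C@H:8]2C[C@@H:6]1[C@@H:3](c1ncco1)[S:4]2`. On the exo sulfur near inner substituent path, C8-C3 and C6-S4 form, giving `N#C[C:7]1=[CH:2][C@@H:8]2C[C@H:6]1[S:4][C@H:3]2c1ncco1`. The endo sulfur near inner substituent path forms that same pair and gives `N#C[C:7]1=[CH:2][C@@H:8]2C[C@H:6]1[S:4][C@@H:3]2c1ncco1`. On the exo sulfur opposite inner substituent path, C6-C3 and C8-S4 form, giving `N#CC1=C[C@@H]2C[C@H]1[C@@H](c1ncco1)S2`.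

Three questions stand open. How long are the new bonds at each transition state? How high is each barrier? Which of the two new bonds has come further on each path?

Take the lengths in the same order. The optimised structure has C6-C3 at 2.27 Å and C8-S4 at 2.43 Å at the transition state of the endo sulfur opposite inner substituent path. For the other pairing it has C8-C3 at 2.42 Å and C6-S4 at 2.31 Å at the transition state of the exo sulfur near inner substituent path, and beside that stands C8-C3 at 2.40 Å and C6-S4 at 2.32 Å at the transition state of the endo sulfur near inner substituent path. The opposite pairing returns with C6-C3 at 2.28 Å and C8-S4 at 2.44 Å at the transition state of the exo sulfur opposite inner substituent path.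

Now the heights. Unless something else is named, an energy here is an electronic energy at ωB97M-V/def2-TZVP on geometries from B3LYP-D3(BJ)/def2-SVP in the gas phase and a barrier is counted from the separated molecules. The calculation gives a barrier on the endo sulfur opposite inner substituent path of 2.9 kcal/mol in electronic energy above the separated molecules at ωB97M-V/def2-TZVP//B3LYP-D3(BJ)/def2-SVP in the gas phase. Next comes a barrier on the exo sulfur near inner substituent path of 4.5 kcal/mol in electronic energy above the separated molecules at ωB97M-V/def2-TZVP//B3LYP-D3(BJ)/def2-SVP in the gas phase. Beside it stands a barrier on the endo sulfur near inner substituent path of 3.5 kcal/mol in electronic energy above the separated molecules at ωB97M-V/def2-TZVP//B3LYP-D3(BJ)/def2-SVP in the gas phase. The fourth path has a barrier on the exo sulfur opposite inner substituent path of 4.2 kcal/mol in electronic energy above the separated molecules at ωB97M-V/def2-TZVP//B3LYP-D3(BJ)/def2-SVP in the gas phase.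

Can one of the two endo paths be named ahead of the other? The barrier in electronic energy above the separated molecules at ωB97M-V/def2-TZVP//B3LYP-D3(BJ)/def2-SVP in the gas phase of the endo sulfur near inner substituent path and that of the endo sulfur opposite inner substituent path lie 0.6 kcal/mol apart, which counts as about the same. On that pair, the endo sulfur opposite inner substituent path and the endo sulfur near inner substituent path lie too close to name a winner. Over the whole set, the computed barriers span a range of 1.6 kcal/mol between the lowest and the highest value of the barrier in electronic energy above the separated molecules at ωB97M-V/def2-TZVP//B3LYP-D3(BJ)/def2-SVP in the gas phase in the series.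

Now set the paths side by side. Within the sulfur-opposite pairing, the barrier in electronic energy above the separated molecules at ωB97M-V/def2-TZVP//B3LYP-D3(BJ)/def2-SVP in the gas phase on the exo sulfur opposite inner substituent path, 4.2 kcal/mol, is higher than that on the endo sulfur opposite inner substituent path, 2.9 kcal/mol. Within the sulfur-near pairing, the barrier in electronic energy above the separated molecules at ωB97M-V/def2-TZVP//B3LYP-D3(BJ)/def2-SVP in the gas phase on the endo sulfur near inner substituent path, 3.5 kcal/mol, and that on the exo sulfur near inner substituent path, 4.5 kcal/mol, are about the same. Across the two pairings, from the endo sulfur opposite inner substituent path to the exo sulfur near inner substituent path the barrier in electronic energy above the separated molecules at ωB97M-V/def2-TZVP//B3LYP-D3(BJ)/def2-SVP in the gas phase goes up by 1.6 kcal/mol, from 2.9 kcal/mol to 4.5 kcal/mol.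

How far have the new bonds come? The bond orders are of Wiberg's kind, in the IAO basis, at B3LYP-D3(BJ)/def2-SVP. C6-C3 has covered 34% of the way to its product bond order at the transition state of the endo sulfur opposite inner substituent path, and C8-S4 has covered 39% of the way to its product bond order. Side by side, at the transition state of the endo sulfur opposite inner substituent path, C8-S4 and C6-C3 are about equally far along. On the next path, C8-C3 has covered 27% of the way to its product bond order at the transition state of the exo sulfur near inner substituent path, and C6-S4 has covered 46% of the way to its product bond order. Side by side, C6-S4 is further along than C8-C3 at the transition state of the exo sulfur near inner substituent path. Then, C8-C3 has covered 28% of the way to its product bond order at the transition state of the endo sulfur near inner substituent path, and C6-S4 has covered 46% of the way to its product bond order. Side by side, at the transition state of the endo sulfur near inner substituent path, C8-C3 is less advanced than C6-S4. Finally, C6-C3 has covered 34% of the way to its product bond order at the transition state of the exo sulfur opposite inner substituent path, and C8-S4 has covered 39% of the way to its product bond order. Side by side, at the transition state of the exo sulfur opposite inner substituent path, C8-S4 and C6-C3 are about equally far along.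

And where do the transition states lie along the way from the two molecules to the products? The transition state is early in all four paths.

What remains is the far side of each barrier: how much energy separates the products from the starting molecules? In rising order of the reaction energy in electronic energy between the separate, relaxed molecules of the two sides at ωB97M-V/def2-TZVP//B3LYP-D3(BJ)/def2-SVP in the gas phase: the exo sulfur opposite inner substituent path, -33.6 kcal/mol, and the exo sulfur near inner substituent path, -32.8 kcal/mol, and the endo sulfur opposite inner substituent path, -32.7 kcal/mol, and the endo sulfur near inner substituent path, -32.6 kcal/mol, about the same.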